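Six atoms make up the ring in which the bonds change at the saddle point of this step: `c1ccc(-[c:8]2o[cH:4][cH:5][cH:2]2)cc1.C/[CH:6]=[CH:3]\C=O>>C[C@H:6]1[C@@:8]2(c3ccccc3)O[C@H:4]([CH:5]=[CH:2]2)[C@H:3]1C=O`. The step drawn here, read from left to right, is a Diels-Alder reaction. Four carbons of the five-membered ring of `c1ccc(-[c:8]2[cH:2][cH:5][cH:4]o2)cc1` take part, namely C8, C2, C5 and C4, along with the alkene carbons C6 and C3 of `C/[CH:6]=[CH:3]\C=O`. C8 carries the phenyl group, C6 the methyl group and C3 the formyl group. C8-C6 forms on one side and C4-C3 closes on the other, so the oxygen ends up as a bridge across a new six-membered carbon ring. C2-C5 rises to a double bond, while C6-C3 drops to a single bond. C8-C2 and C5-C4 each drop to a single bond as well.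

The saddle point and the minima on both sides were optimised at B3LYP-D3(BJ)/def2-SVP in gas phase, and the saddle point found there is exo, with the formyl group s-cis to the reacting double bond beside it. How high is the barrier at that level? What energy lies between the two sides of the equation? And how far does each number differ when other levels are applied to those same structures?

Unless something else is named, an energy here is an electronic energy at B3LYP-D3(BJ)/def2-SVP in the gas phase and a barrier is counted from the separated molecules. For this step the starting figure is a 19.9 kcal/mol barrier in electronic energy above the separated molecules at B3LYP-D3(BJ)/def2-SVP in the gas phase. The drawn equation carries a reaction energy of -1.7 kcal/mol in electronic energy between the separate, relaxed molecules of the two sides at B3LYP-D3(BJ)/def2-SVP in the gas phase.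

What comes out with a different basis set? A single point on those structures gives a 19.0 kcal/mol barrier in electronic energy above the separated molecules at B3LYP-D3(BJ)/6-31G(d)//B3LYP-D3(BJ)/def2-SVP in the gas phase. The two sides then stand at a reaction energy of -3.7 kcal/mol in electronic energy between the separate, relaxed molecules of the two sides at B3LYP-D3(BJ)/6-31G(d)//B3LYP-D3(BJ)/def2-SVP in the gas phase. With B3LYP-D3(BJ)/def2-SVP as the reference, B3LYP-D3(BJ)/6-31G(d)//B3LYP-D3(BJ)/def2-SVP moves the barrier, counted from the separated molecules, by no more than 0.9 kcal/mol, in electronic energy in the gas phase: the two values count as about the same.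

Now a different functional, taken with two basis sets in turn. The first of these single points gives a 15.7 kcal/mol barrier in electronic energy above the separated molecules at PBE0-D3(BJ)/def2-SVP//B3LYP-D3(BJ)/def2-SVP in the gas phase. Its figure for the equation is a reaction energy of -10.7 kcal/mol in electronic energy between the separate, relaxed molecules of the two sides at PBE0-D3(BJ)/def2-SVP//B3LYP-D3(BJ)/def2-SVP in the gas phase. With B3LYP-D3(BJ)/def2-SVP as the reference, PBE0-D3(BJ)/def2-SVP//B3LYP-D3(BJ)/def2-SVP gives a barrier, counted from the separated molecules, that is 4.2 kcal/mol lower, in electronic energy in the gas phase.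

The second basis set brings a 17.8 kcal/mol barrier in electronic energy above the separated molecules at PBE0-D3(BJ)/def2-TZVP//B3LYP-D3(BJ)/def2-SVP in the gas phase. Beside it stands a reaction energy of -8.7 kcal/mol in electronic energy between the separate, relaxed molecules of the two sides at PBE0-D3(BJ)/def2-TZVP//B3LYP-D3(BJ)/def2-SVP in the gas phase. With B3LYP-D3(BJ)/def2-SVP as the reference, PBE0-D3(BJ)/def2-TZVP//B3LYP-D3(BJ)/def2-SVP gives a barrier, counted from the separated molecules, that is 2.1 kcal/mol lower, in electronic energy in the gas phase.

One level remains in this series, from a third functional. Its single point gives a 23.2 kcal/mol barrier in electronic energy above the separated molecules at ωB97X-D/def2-TZVP//B3LYP-D3(BJ)/def2-SVP in the gas phase. For the equation it has a reaction energy of -6.7 kcal/mol in electronic energy between the separate, relaxed molecules of the two sides at ωB97X-D/def2-TZVP//B3LYP-D3(BJ)/def2-SVP in the gas phase. With B3LYP-D3(BJ)/def2-SVP as the reference, ωB97X-D/def2-TZVP//B3LYP-D3(BJ)/def2-SVP gives a barrier, counted from the separated molecules, that is 3.3 kcal/mol higher, in electronic energy in the gas phase.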